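Start with what sits at the reacting atoms in `C1C[C:8](=[O+:6][O-:3])C1.CCC(CC)[SH:9]>>CCC(CC)[S:9][C:8]1([O:6][OH:3])CCC1`. The step drawn here, read from left to right, is an addition of the S-H bond of a single thiol molecule across a carbonyl oxide, computed in the gas phase.

The carbonyl oxide `[O-:3][O+:6]=[C:8]1CCC1` is built on a four-membered carbon ring. C8 is the ring carbon with two methylene neighbours and no hydrogen of its own, and a double bond joins it to O6, which carries a formal plus charge. O6 is bonded in turn to O3, which carries a formal minus charge. The thiol `CCC([SH:9])CC` has S9 on the middle carbon of a five-carbon chain, with an ethyl group on either side of that carbon, and H9 is the hydrogen on S9. On the product side stands one molecule, `CCC(CC)[S:9][C:8]1([O:6][OH:3])CCC1`, with no formal charges. C8 there bears both S9 and O6, and O3, at the outer end of the oxygen pair, bears H9. S9 has two carbon neighbours in the product, C8 and the middle carbon of the chain. The new bonds are C8-S9, between the ring carbon and the sulfur, and O3-H9, at the outer oxygen. S9-H9 is gone: H9 passes from S9 to O3. C8-O6 drops to a single bond.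

Each reaction energy is taken between the separate, relaxed molecules of the two sides; the energies are electronic, in the gas phase; both levels are run on one set of geometries, from B3LYP-D3(BJ)/def2-SVP. This step's reaction energy reads -39.7 kcal/mol at B3LYP/def2-SVP and -48.1 kcal/mol at B3LYP-D3(BJ)/def2-SVP; that is a shift of -8.4 kcal/mol. Over 92 counted steps of this class, the same change of level shifts the reaction energy by -8.5 kcal/mol in the median, by -9.9 kcal/mol to -7.4 kcal/mol in eight of ten; among those counted, this step lies inside that span. For a further step in this class, its reaction energy at B3LYP/def2-SVP less 8.5 kcal/mol stands for the one at B3LYP-D3(BJ)/def2-SVP, usually to within 1.4 kcal/mol, that span's farthest reach from its median; the margin is on the shift between the two levels alone, not on how accurate either level is. On this step: -39.7 kcal/mol less 8.5 kcal/mol gives -48.2 kcal/mol; the value computed at B3LYP-D3(BJ)/def2-SVP is -48.1 kcal/mol; the two values lie 0.1 kcal/mol apart, inside the margin; taken over unchanged, the value at B3LYP/def2-SVP would lie 8.4 kcal/mol from the one at B3LYP-D3(BJ)/def2-SVP.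

How often such an estimate holds was counted on some computed cases of the class; for further cases it may hold less often.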